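Whoever made this forecast saw the drawn structures, the bonds that change and what was asked, and saw no number from the calculation. The step as drawn is `[O-:5][C@@:9]([C@H](C/C(c1ncccc1)=N\O)Cc1ccccc1)([NH+:11]1CCCC1)OCC(F)(F)F.[nH:2]1cccc[c:1]1=[O:6]>>[C@@H](Cc1ccccc1)([C@@:9]([N:11]1CCCC1)([OH:5])OCC(F)(F)F)C/C(=N\O)c1ccccn1.[n:2]1[c:1](cccc1)[OH:6]`. On the left, C9 in the substrate carries O5 with a negative formal charge, the trifluoroethoxy group and N11, which bears H11 and a positive formal charge. In the pyridone, N2 carries H2 and C1 carries O6. On the right, O5 carries the former H2, N11 has no formal charge, and O6 carries the former H11. So O5-H2 and H11-O6 form, while N11-H11 and N2-H2 break. In kind, the step is a proton relay by way of 2-pyridone which converts a zwitterionic tetrahedral adduct into the neutral form.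

The forecaster pictured the pyridone as a shuttle bridging the two charged centres. It judged that in the gas phase the charged adduct had only this partner and the trifluoroethoxy group to calm it. The forecaster reasoned that the alkoxide was a very strong base and the ammonium a strong acid, so both transfers should be easy. It argued that only light atoms needed to move. It also thought that the cost of tautomerising the pyridone would be repaid by the loss of charge. The forecaster inferred a figure for the barrier from these points. The forecaster reasoned that the pull of the alkoxide on H2 would be the stronger drive, so N2-H2 should be stretched at the saddle point. It expected the forming H11-O6 bond to stay long there.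

The origin of both energies and geometries is the neural network potential OrbMol v2. Barriers count from the minimum at the start of the path, in gas-phase free energy (Grimme's treatment of low modes, 1 atm and 298 K); at the start of the path the molecules form one complex. For this relay the computation yields a 1.2 kcal/mol barrier. The blind forecast of 3.0 kcal/mol for the barrier proved 1.8 kcal/mol too high. For the step as a whole, next comes a -0.6 kcal/mol reaction energy, from the first minimum to the last, the products staying together as one complex. Only one starting arrangement and conformer of the partners was followed.

Now the geometry. The two bonds that break appear as N11-H11 at 1.04 Å at the reactant end of the path and N2-H2 at 1.05 Å at the path's start. The two new bonds appear as O5-H2 at 0.99 Å at the path's product end and H11-O6 at 1.02 Å in the path's last minimum. The saddle point itself has an N11-H11 separation of 1.08 Å at the saddle and O5-H2 at 1.16 Å at the transition state. Bond orders are Wiberg's, taken from GFN2-xTB. The same structure carries a bond order of 0.73 for N11-H11 at the saddle and a bond order of 0.49 for O5-H2. On the carbon-oxygen side, it carries a bond order of 1.12 for O5-C9 and a bond order of 1.40 for O6-C1.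

Now the ring nitrogen of the pyridone. The computed saddle point has a bond order of 0.37 for N2-H2, beside N2-H2 at 1.34 Å in the transition structure. The forecast of 1.25 Å for N2-H2 ended up 0.09 Å too short. Across the pyridone, the transition state has a bond order of 0.17 for H11-O6, beside H11-O6 measuring 1.52 Å at the saddle. The guess of 1.40 Å for H11-O6 came out 0.12 Å too short. The potential mimics ωB97M-V with def2-TZVPD. The energy of the saddle point was lowered by three tenths of a kcal/mol, a shift fitted to DFT on similar steps.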